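The bonds to make and the double bonds to give up are all labelled in the drawing: `O=[C:2]=[CH:9]Br.C[Si](C)(C)OC[CH:7]=[O:3]>>C[Si](C)(C)OC[C@H:7]1[C@H:9](Br)[C:2](=O)[O:3]1`. The step drawn here, read from left to right, is a [2+2] cycloaddition of a ketene with a carbonyl compound to a beta-lactone. C9-C7 forms and C2-O3 forms, so two new single bonds have to be made. C9-C2 drops to a single bond and C7-O3 drops to a single bond, and no atom leaves either molecule.

The ketene partner is bromoketene, `O=[C:2]=[CH:9]Br`. Its backbone is an unlabelled oxygen double-bonded to C2, with C2 in turn double-bonded to C9. C2 bears nothing beyond these two double bonds. C9 bears one hydrogen and the bromine.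

The carbonyl partner is an aldehyde, `C[Si](C)(C)OC[CH:7]=[O:3]`. C7 bears one hydrogen and a methylene group, and it is double-bonded to O3. That methylene group carries an oxygen, and this oxygen is tied to a silicon with three methyl groups, which gives the chain a trimethylsilyl ether at its far end. Neither molecule holds a ring.

The product is `C[Si](C)(C)OC[C@@H:7]1[O:3][C:2](=O)[C@H:9]1Br`, and what is new in it is a four-membered ring of C7, C9, C2 and O3. C7 now bears O3, C9, its hydrogen and the methylene group. C9 now bears C7, C2, its hydrogen and the bromine. C2 keeps its unlabelled oxygen as a double bond, and that group is now the lactone carbonyl, with O3 as the ring oxygen between C2 and C7. C7 and C9 are both drawn as stereocentres, each with a defined configuration. The carbon-bromine bond and the silyl ether stand the same on both sides of the arrow.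

In this class two molecules meet at the saddle point; level, geometries and harmonic frequencies: B3LYP-D3(BJ)/def2-SVP; ideal gases, 298.15 K, 1 atm each; barriers count from the separated molecules. Added here are the changes in zero-point energy and thermal enthalpy and the entropy term, which is minus the temperature times the change in entropy. A correction of +14.6 kcal/mol leads from 11.7 kcal/mol in electronic energy to 26.3 kcal/mol in free energy. The entropy term alone comes to +13.6 kcal/mol: at the saddle point two molecules move as one unit, and free motion has turned into vibration. Over 380 counted reactions of the class: a median of +14.2 kcal/mol, +13.6 kcal/mol to +15.1 kcal/mol for four in five; here it lies inside that range. For a further reaction of the class: its electronic barrier plus 14.2 kcal/mol, margin 0.9 kcal/mol: enough in at least four of five counted reactions. This reaction's own sum, 25.9 kcal/mol, misses the computed 26.3 kcal/mol by 0.4 kcal/mol: inside the margin.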